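The named atoms stand in two drawings: `N[c:1]1[nH][cH:2][cH:4][cH:12]1>>N[C:1]12N[CH:2]1[CH:4]=[CH:12]2` is the first reaction, and `C[C@H:14]1C[CH:11]=[CH:3][C@H:13]1[OH:5]>>C[C@H:14]1C[CH2:11][C@H:3]1[CH:13]=[O:5]` is the second reaction.

In the first reaction the labels sit on the four ring carbons of a pyrrole. C1 is the ring carbon that bears the amino group, and it is bonded to the ring nitrogen on one side and to C12 on the other. C2 is the other carbon bonded to the ring nitrogen, and it carries a hydrogen. C4 and C12 are the remaining ring carbons, each with one hydrogen, C4 beside C2 and C12 beside C1. The ring nitrogen carries a hydrogen of its own and has no label.

In the second reaction the labels sit on a cyclopentene that bears a hydroxy group and a methyl group. C11 and C3 are the two carbons of the ring double bond. C13 is the ring carbon next to C3, and it bears the hydroxy group, whose oxygen is O5 and whose hydrogen is H5. C14 is the ring carbon next to C13, and it bears the methyl group. One unlabelled methylene group closes the ring of five atoms between C14 and C11. The drawing marks C13 and C14 as stereocentres.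

Now the pyrrole drawing, read from left to right. One new bond appears: C1-C2 forms across the ring, between the two carbons that flank the ring nitrogen. Nothing breaks. Three further bonds change their order, and the drawn structures show each of these changes. C1-C12 drops to a single bond. C2-C4 drops to a single bond too. C12-C4 rises to a double bond.

The product of that drawing holds two fused rings that share C1 and C2. A ring of three atoms, an aziridine, contains C1, C2 and the nitrogen. A ring of four atoms, a cyclobutene, contains C1, C2, C4 and C12, with its one double bond between C4 and C12. The amino group stays on C1, which now has four single bonds, to the amino nitrogen, the ring nitrogen, C2 and C12. The reactant's two carbon-carbon double bonds have given way to this one.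

The cyclopentene drawing changes six bonds. Two of them form: C11-H5 and C14-C3. Two of them break: O5-H5 and C14-C13. C13-O5 rises to a double bond, and C11-C3 drops to a single bond. A walk along these six bonds leads from H5 through O5, C13, C14, C3 and C11 back to H5. At the transition state the reacting atoms form a ring of six atoms.

The product of that drawing is a cyclobutane. Its ring of four atoms contains C14, the unlabelled methylene group, C11 and C3. C13 has left the ring, stays attached to C3, and stands outside the ring with O5 as an aldehyde group. The former H5 now sits on C11, which has become a second ring methylene group. The hydroxy group and the ring double bond are gone, and the methyl group remains on C14. The stereocentres of the product are C14 and C3.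

Set side by side, the two drawings share a frame. Each takes one molecule to one molecule, and each product is an isomer of its reactant. Each starts from a ring of five atoms and ends with a ring of four atoms. They part in what those rings are made of: the pyrrole has a nitrogen in its ring and the amino group on it, while the cyclopentene has only carbon in its ring and its oxygen in a side group. The pyrrole ends with two rings, the cyclopentene with one.

The bonds to hydrogen can be counted off as well. The pyrrole has six: two on the amino nitrogen, one on the ring nitrogen and three on ring carbons. All six stand in its product unchanged. The cyclopentene has ten: three on the methyl group, two on the methylene group, and one each on C14, C13, C11, C3 and O5. Its product has ten as well, with H5 on a new partner.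

Held against each other, one or more of the bonds that form or break in the second reaction end at a hydrogen atom, in the first reaction none does; both start from one molecule and end as one; the two are paired because their electronic barriers lie within 5.0 kcal/mol, their heavy atoms within three, they share no molecule and are not of one class.

Each barrier is counted from the minimum at the reactant end of the path; all stand at ωB97M-V/def2-TZVP on geometries from B3LYP-D3(BJ)/def2-SVP in the gas phase. A frequency calculation at B3LYP-D3(BJ)/def2-SVP gives the zero-point and thermal terms; the temperature is 298.15 K.

The barrier of the first reaction, kind by kind, in kcal/mol: 96.0 (electronic energy), 92.9 (with zero-point energy), 92.8 (enthalpy), 93.1 (free energy, harmonic, 1 atm), 93.1 (free energy, low modes after Grimme, 1 M).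

From electronic energy to free energy, the second reaction's barrier in kcal/mol reads 95.6 (electronic energy), 91.5 (zero-point energy added), 91.3 (enthalpy), 91.7 (free energy, harmonic, 1 atm), 91.6 (free energy, low modes after Grimme, 1 M).

A move of the standard state from 1 atm to 1 M changes neither free-energy barrier: one species goes in and one saddle point comes out in each reaction. The low modes' treatment after Grimme moves the first reaction's barrier by 0.0 and the second's by -0.1 kcal/mol in the last step, apart from the standard state.

The two barriers, within 1.0 kcal/mol of each other in electronic energy, lie 1.5 kcal/mol apart in free energy (low modes after Grimme, 1 M), the first reaction's the higher. Zero-point energy gives +1.0, the step to enthalpy +0.1, the step to free energy -0.1 and the last step +0.1 kcal/mol to the first reaction's barrier less the second's: in sum +1.1 kcal/mol, from +0.4 kcal/mol in electronic energy to +1.5 kcal/mol in free energy (low modes after Grimme, 1 M); a plus raises the first reaction's barrier against the second's. No other step moves the gap as far as zero-point energy does; in 74 of every 100 pairs of this kind (a hydrogen at the changing bonds in one reaction alone; both from one molecule to one) drawn as this one is, computed alike, in which one step leads at all, the same step leads. With zero-point energy the second reaction's barrier changes by -4.1 and the first reaction's by -3.1 kcal/mol: the lower step, by 1.0 kcal/mol, is the second reaction's.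

O5-H5, which breaks in the second reaction, sits in the hydroxy group on C13 of the cyclopentene as drawn. Above 2,500 cm-1 the first reaction has six modes in the reactant and six at the saddle point, the second ten and nine; in both the first count equals the number of bonds to hydrogen atoms; O5-H5, the one bond to hydrogen that breaks in the second reaction, stands beside one such mode that is missing at its saddle point; the first reaction has no bond to hydrogen that breaks and keeps every such mode.

With the motions of the pyrrole and of the cyclopentene sorted into stretches of bonds to hydrogen and everything else, of the two zero-point steps the modes above 2,500 cm-1 give -0.5 in the first reaction and -5.5 kcal/mol in the second, 5.0 kcal/mol apart, the lower in the second reaction; all other modes together give -2.6 in the first and +1.4 kcal/mol in the second.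

Within this pair the hydroxy hydrogen of the second reaction travels to a ring carbon, and as in 79 of 100 pairs of this kind, the reaction with a hydrogen among the atoms whose bonds form or break has the lower zero-point step; this share is counted over all pairs of the kind, and asks only which zero-point step is the lower.

The modes above 2,500 cm-1 are the stretches of the bonds to hydrogen; in the second reaction the hydrogen whose bond breaks has no such stretch at the saddle point, and that stretch's zero-point energy comes off the barrier; the modes above 2,500 cm-1 put 5.0 kcal/mol between the two zero-point steps, and all other modes together take back 4.0 kcal/mol of it.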